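What can be read from the drawing alone? The reaction is `O[C:9](O)=[O:8].C[CH:7]=[CH2:3]>>C[C@H:7]1[C:9](O)(O)[O:8][CH2:3]1`. In `O[C:9](O)=[O:8]` the carbon C9 carries two hydroxyl groups and a double bond to O8. In `C[CH:7]=[CH2:3]` the carbon C7 bears a methyl group and one hydrogen, and its neighbour C3 is a plain methylene end. The product `C[C@H:7]1[C:9](O)(O)[O:8][CH2:3]1` is a ring of four atoms as drawn, with both hydroxyl groups still on C9 and the methyl group still on C7.

Which bonds must change to get there? C7-C9 forms and C3-O8 forms. C7-C3 drops to a single bond, and C9-O8 drops to a single bond as well. At the saddle point the reacting atoms C7, C9, O8 and C3 form a ring of four atoms.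

A drawing says nothing about height. How high is the barrier for closing this ring, and how firmly does that number stand once the level of theory is exchanged? Before any value is quoted, it must be clear what kind of value it is. The convention is this: unless something else is named, an energy here is an electronic energy at B3LYP-D3(BJ)/def2-SVP in the gas phase, and a barrier is counted from the separated molecules. The saddle point and the minima on both sides were optimised at B3LYP-D3(BJ)/def2-SVP, and every other level enters as a single point on those structures.

What, then, does the geometry's own level say, and what do the other three say? The computed answer is that, with the saddle point and the minima on both sides kept as optimised at B3LYP-D3(BJ)/def2-SVP, the barrier in electronic energy above the separated molecules in the gas phase comes to 62.2 kcal/mol at B3LYP-D3(BJ)/def2-SVP, 67.1 kcal/mol at B3LYP/def2-SVP, 65.3 kcal/mol at M06-2X/def2-TZVP and 63.9 kcal/mol at ωB97M-V/def2-TZVP.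

A sceptic next asks what the dispersion term contributes within the one functional and basis set. Here, at B3LYP-D3(BJ)/def2-SVP, in electronic energy, the D3(BJ) dispersion term lowers the barrier, counted from the separated molecules, by 4.9 kcal/mol.

What remains is the step away from the geometry's own level to the two levels with the other basis set. How many kilocalories separate them from it, and in which direction? For the former of the two, going from B3LYP-D3(BJ)/def2-SVP to M06-2X/def2-TZVP//B3LYP-D3(BJ)/def2-SVP, in electronic energy in the gas phase, raises the barrier, counted from the separated molecules, by 3.2 kcal/mol. For the latter, going from B3LYP-D3(BJ)/def2-SVP to ωB97M-V/def2-TZVP//B3LYP-D3(BJ)/def2-SVP, in electronic energy in the gas phase, raises the barrier, counted from the separated molecules, by 1.8 kcal/mol.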